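The forecaster thought first of a ring-forming addition between a five-membered cyclic diene and a simple imine. The structures show what has to happen. Partner A is `COC(=O)[C:6]1=[CH:3]C[CH:2]=[CH:4]1`, which bears C2, C3, C4 and C6, and partner B is `[CH2:8]=[N:5]C`, which bears N5 and C8. In the drawn product C2-C8 forms and C3-N5 forms, so a bridged bicyclic amine results, with the ester group still standing on C6. C3 is the diene end next to C6, and C2 is the other end.

The forecaster reasoned that the ester group pulls the diene orbitals down, and it reasoned that an imine with only a methyl group on nitrogen would be a weak partner in either direction. The forecaster concluded that neither molecule would be strongly polarised toward the other, and it expected the loss of the imine double bond to add to the price of the climb. For the two new bonds the forecaster pictured an uneven closure. It reasoned that C2 should be the more willing diene end and that C8 should be the electrophilic atom of the imine, so the carbon-carbon contact should be the tighter one at the saddle point. The forecaster thought the nitrogen would be the less willing atom, so the contact of N5 with C3 should still be the wider one. From the barrier it had in mind and the heat release it pictured, the forecaster expected a saddle point of central character.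

Now to the optimised geometry, where the reacting atoms form a ring of six atoms in an endo arrangement. The carbon-carbon contact comes out as C2-C8 measuring 2.71 Å at the transition state. The forecast of 2.15 Å for C2-C8 is 0.56 Å shorter than the calculated value. The contact to nitrogen appears as C3-N5 measuring 1.80 Å. On this second distance, the forecast of 2.45 Å for C3-N5 is 0.65 Å longer than the calculated value.

How far have the bonds come at that point? A word on definitions: the bond orders are of Wiberg's kind, in the IAO basis and the charges are IAO charges, at B3LYP-D3(BJ)/def2-SVP. For the bond to nitrogen, C3-N5 stands at 59% of its change in bond order at the transition state. For its carbon-carbon companion, C2-C8 stands at 17% of its change in bond order. The vibration that carries the system over the saddle point has a single imaginary frequency of 388i cm-1, and of the stretching of the two forming bonds in the imaginary mode, C3-N5 makes up 91%. Over both bonds, on average the two forming bonds stand at 38% of their change in bond order at the transition state. As to where the saddle point lies on the path, the blind forecast that the transition state would be central does not hold: this is an early transition state.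

What remains is the height of the climb. For the energies, the level is B3LYP-D3(BJ)/def2-TZVP//B3LYP-D3(BJ)/def2-SVP in the gas phase and the energies are given in enthalpy, unless something else is named; a barrier is counted from the separated molecules. Splitting the electronic barrier into its parts, the 16.9 kcal/mol of electronic energy to distort partner A, the 4.3 kcal/mol of electronic energy to distort partner B and the electronic interaction energy of -8.9 kcal/mol between them add up to the barrier of 12.3 kcal/mol in electronic energy above the separated molecules at B3LYP-D3(BJ)/def2-SVP in the gas phase. The product side closes with a reaction energy of -9.2 kcal/mol in enthalpy between the separate, relaxed molecules of the two sides at B3LYP-D3(BJ)/def2-TZVP//B3LYP-D3(BJ)/def2-SVP in the gas phase. The computed climb itself is a barrier of 18.5 kcal/mol in enthalpy above the separated molecules at B3LYP-D3(BJ)/def2-TZVP//B3LYP-D3(BJ)/def2-SVP in the gas phase. Set against that figure, the blind forecast of 27.0 kcal/mol for the barrier in enthalpy above the separated molecules at B3LYP-D3(BJ)/def2-TZVP//B3LYP-D3(BJ)/def2-SVP in the gas phase lies 8.5 kcal/mol over the calculated value. For steps of this kind the more reliable ωB97M-V/def2-TZVP puts the reaction energy about 8 kcal/mol lower than B3LYP-D3(BJ)/def2-TZVP does, which would make it about -17 kcal/mol in enthalpy for this step.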